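Notes to self on the ring opening of `[H]/N=[C:4]1/[O:1][CH2:8][CH2:7]1`. On seeing the structures, the forecaster thought of a four-membered ring that comes apart across itself in one go. As drawn, the ring holds O1, C4, C7 and C8, with the imine nitrogen hanging outside on C4. C7-C4 breaks and C8-O1 breaks, and what remains is `C=C` and `N=C=O`.

The forecaster reasoned that a perfectly even splitting of such a ring is forbidden by orbital symmetry, so it expected an uneven one. It reasoned that the bond that polarises best would stretch ahead of the other. To the forecaster this was the carbon-oxygen bond, since the oxygen left with extra density would be steadied by the neighbouring imino carbon. The forecaster pictured the outside nitrogen taking up the pi density that would build there. The carbon-carbon bond was expected to be stretched less at the saddle point.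

On the barrier, the forecaster argued that splitting a four-membered ring should be costly. It reasoned that the cost should be eased by the well-stabilised cumulene product, and that the imine should make the uneven opening cheaper. On position, the forecaster judged that both breaking bonds would be clearly elongated while the fragments would still be unfinished, so it expected a saddle point in the middle of the path.

Now the calculation, geometry first. The four reacting atoms form a ring of four atoms at the saddle point, and the path has a single stage. The starting ring has C7-C4 at 1.53 Å at the reactant end of the path, and the optimised saddle point has C7-C4 at 1.88 Å at the transition state. The forecast of 1.85 Å for C7-C4 came out 0.03 Å too short, which counts as a hit. The other breaking bond starts as C8-O1 at 1.45 Å at the reactant end of the path and is found as C8-O1 at 2.04 Å at the transition state. On that distance, the forecast of 2.05 Å for C8-O1 came out 0.01 Å too long, which counts as a hit.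

Next question: how far have the bonds come? A convention for later reading: by bond order is meant the Wiberg bond order in the IAO basis, by charge the IAO charge, at B3LYP-D3(BJ)/def2-SVP. In those terms C7-C4 stands at 50% of its change in bond order at the transition state, and C8-O1 stands at 70% of its change in bond order. Averaged, the two breaking bonds have made 60% of their change in bond order on average. The two bonds that stay in the fragments show up as C8-C7 with a bond order of 1.31 and C4-O1 with a bond order of 1.43. Where the saddle point sits along the path: the blind forecast that the transition state would be central holds: the transition state is central.

The mode that carries the molecule over the top has a single imaginary frequency of 989i cm-1.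

Last, the height. Convention for the energies: what follows is electronic energy at ωB97M-V/def2-TZVP on geometries from B3LYP-D3(BJ)/def2-SVP in the gas phase wherever nothing else is named, with each barrier counted from the minimum at the reactant end of the path. The fragments' end of the path comes with a reaction energy in electronic energy between the minima at the two ends of the path at ωB97M-V/def2-TZVP//B3LYP-D3(BJ)/def2-SVP in the gas phase that comes to -6.2 kcal/mol. The climb from the ring to the saddle point comes out as a 53.5 kcal/mol barrier in electronic energy above the minimum at the reactant end of the path at ωB97M-V/def2-TZVP//B3LYP-D3(BJ)/def2-SVP in the gas phase. The blind forecast of 42.0 kcal/mol for the barrier in electronic energy above the minimum at the reactant end of the path at ωB97M-V/def2-TZVP//B3LYP-D3(BJ)/def2-SVP in the gas phase came out 11.5 kcal/mol too low.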